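Notes to self on the step `CC(=O)O/[CH:2]=[CH:1]\[CH:5]=[CH2:9].FC(F)(F)[CH:8]=[O:6]>>CC(=O)O[C@H:2]1[CH:1]=[CH:5][CH2:9][C@@H:8](C(F)(F)F)[O:6]1`. Start with what sits where. The four-carbon chain C2, C1, C5, C9 of `[CH2:9]=[CH:5]/[CH:1]=[CH:2]\OC(C)=O` carries an acetoxy group on C2, bound through its oxygen; C9 is a plain methylene end. The other molecule, `[O:6]=[CH:8]C(F)(F)F`, is an aldehyde with a trifluoromethyl group on the carbonyl carbon C8. Two bonds form: C9-C8 forms and C2-O6 forms. In the drawn product C5-C1 rises to a double bond, while C9-C5 drops to a single bond, C1-C2 drops to a single bond and C8-O6 drops to a single bond. The product `CC(=O)O[C@H]1C=CC[C@@H](C(F)(F)F)O1` is a six-membered ring holding one oxygen. At the saddle point the reacting atoms form a ring of six atoms, in the exo shape.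

What would one say before any number? The forecaster reasoned that the oxygen on C2 feeds electron density into the chain and pushes it toward C9. It thought that the trifluoromethyl group makes C8 strongly electrophilic, so that the barrier should sit below that of an unsubstituted pair. For the reaction energy the forecaster argued that trading two pi bonds for two sigma bonds should release energy. It expected the release to be smaller than with an all-carbon partner, because it judged the carbonyl pi bond to be strong and thought the donor conjugation at C2 would be given up.

Convention for everything below: unless something else is named, an energy here is an electronic energy at ωB97M-V/def2-TZVP on geometries from B3LYP-D3(BJ)/def2-SVP in the gas phase, and a barrier is counted from the separated molecules. For this saddle point the calculation gives a 16.9 kcal/mol barrier in electronic energy above the separated molecules at ωB97M-V/def2-TZVP//B3LYP-D3(BJ)/def2-SVP in the gas phase. The blind forecast of 19.0 kcal/mol for the barrier in electronic energy above the separated molecules at ωB97M-V/def2-TZVP//B3LYP-D3(BJ)/def2-SVP in the gas phase came out 2.1 kcal/mol too high. On the energy of the whole step, the blind forecast of -21.0 kcal/mol for the reaction energy in electronic energy between the separate, relaxed molecules of the two sides at ωB97M-V/def2-TZVP//B3LYP-D3(BJ)/def2-SVP in the gas phase came out 18.1 kcal/mol too high.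

Now the same saddle point in other kinds of energy. With the vibrational ground level counted in, I get an 18.9 kcal/mol barrier in electronic energy with zero-point energy above the separated molecules at ωB97M-V/def2-TZVP//B3LYP-D3(BJ)/def2-SVP in the gas phase. The enthalpy of activation is the difference in enthalpy between the saddle point and the starting molecules, meaning electronic energy plus zero-point and thermal terms. Here that is a 17.8 kcal/mol barrier in enthalpy above the separated molecules at ωB97M-V/def2-TZVP//B3LYP-D3(BJ)/def2-SVP in the gas phase. The next kind is a 33.6 kcal/mol barrier in free energy (harmonic, 1 atm) above the separated molecules at ωB97M-V/def2-TZVP//B3LYP-D3(BJ)/def2-SVP in the gas phase. Treating the low modes differently yields a 33.9 kcal/mol barrier in free energy (low modes after Grimme, 1 atm) above the separated molecules at ωB97M-V/def2-TZVP//B3LYP-D3(BJ)/def2-SVP in the gas phase. Changing the standard state as well leaves a 32.0 kcal/mol barrier in free energy (low modes after Grimme, 1 M) above the separated molecules at ωB97M-V/def2-TZVP//B3LYP-D3(BJ)/def2-SVP in the gas phase.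

Then the level of theory, geometries unchanged: on the geometries optimised at B3LYP-D3(BJ)/def2-SVP, the saddle point's and those of the minima on both sides, the barrier in electronic energy above the separated molecules in the gas phase comes to 10.0 kcal/mol at B3LYP-D3(BJ)/def2-SVP, 18.2 kcal/mol at B3LYP/6-31G(d), 17.3 kcal/mol at ωB97X-D/6-311+G(d,p), 19.7 kcal/mol at ωB97X-D/def2-TZVP and 16.9 kcal/mol at ωB97M-V/def2-TZVP. Against the geometry's own level, in electronic energy in the gas phase, the change from B3LYP-D3(BJ)/def2-SVP to B3LYP/6-31G(d)//B3LYP-D3(BJ)/def2-SVP raises the barrier, counted from the separated molecules, by 8.2 kcal/mol. Likewise, in electronic energy in the gas phase, the change from B3LYP-D3(BJ)/def2-SVP to ωB97X-D/6-311+G(d,p)//B3LYP-D3(BJ)/def2-SVP raises the barrier, counted from the separated molecules, by 7.3 kcal/mol. And finally, in electronic energy in the gas phase, the change from B3LYP-D3(BJ)/def2-SVP to ωB97X-D/def2-TZVP//B3LYP-D3(BJ)/def2-SVP raises the barrier, counted from the separated molecules, by 9.7 kcal/mol.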